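A: On seeing `N[c:7]1[nH:4][cH:9][cH:2][c:3]1O` go to `N[C:7]12[NH:4][CH:9]1[CH:2]=[C:3]2O`, the forecaster thought at once of what the ring would have to give up. The drawn change is this: C7 and C9, the two ring carbons on either side of N4, become joined across the five-membered ring. No bond is marked as breaking.

B: And what does the product look like as drawn?

A: Two small rings share the new bond. N4, C7 and C9 make a three-membered ring. C7, C3, C2 and C9 make a four-membered ring, with the double bond between C3 and C2. The amino group stays on C7 and the hydroxy group on C3.

B: How did the forecaster argue from there?

A: The forecaster pictured a four-electron ring closure of the fragment running from C7 through C3 and C2 to C9. It reasoned that both ends are tied into one small ring, so that only the thermally unfavourable sense of rotation would be open. The forecaster argued that the delocalised stabilisation of the five-membered ring would be spent while two small rings are built. The product was therefore expected to lie high above the reactant. From that the forecaster inferred that the saddle point should come late, with the new bond already short. The two substituents were expected to ease the climb somewhat, and the forecaster thought that the barrier would stay very high all the same.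

B: Then start with geometry. Where does the new bond stand at the saddle point?

A: The optimised saddle point has C7-C9 measuring 2.00 Å at the transition state, and the same contact ends as C7-C9 measuring 1.48 Å at the product end of the path. On that distance, the blind forecast of 1.95 Å for C7-C9 at the transition state came out 0.05 Å too short, which counts as a hit.

B: Is it a true saddle point, and how is the path shaped?

A: The vibrational analysis shows a single imaginary frequency of 358i cm-1, and the path has a single stage.

B: Distances are one thing. What of the bonding itself?

A: A convention is needed for that: by bond order is meant the Wiberg bond order in the IAO basis, by charge the IAO charge, at B3LYP-D3(BJ)/def2-SVP. The calculation finds C7-C9 with a bond order of 0.45 at the transition state, alongside C3-C2 with a bond order of 1.80. The two flanking ring bonds appear as C7-C3 with a bond order of 0.97 and C9-C2 with a bond order of 1.01.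

B: And the bond from nitrogen to C9?

A: That one comes out as N4-C9 with a bond order of 0.90.

B: How far along is the new bond, counted in bond order?

A: C7-C9 has made 40% of its change in bond order. As to the place of the saddle point on the path, the blind forecast that the transition state would be late does not hold: the transition state is early.

B: Do the two carbons that join stay alike in charge?

A: C7 starts as C7 with a charge of 0.09 e at the reactant end of the path and C9 as C9 with a charge of -0.10 e. At the top stand C7 with a charge of 0.27 e at the transition state and C9 with a charge of -0.32 e.

B: Now energies. Under which convention?

A: This one: unless something else is named, an energy here is an electronic energy at M06-2X/def2-TZVP on geometries from B3LYP-D3(BJ)/def2-SVP in the gas phase, and a barrier is counted from the minimum at the reactant end of the path. The isomerisation has a reaction energy in electronic energy between the minima at the two ends of the path at M06-2X/def2-TZVP//B3LYP-D3(BJ)/def2-SVP in the gas phase that comes to 69.8 kcal/mol.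

B: And the height of the climb? Does it depend on the functional?

A: On the geometry level itself there is a barrier of 94.8 kcal/mol in electronic energy above the minimum at the reactant end of the path at B3LYP-D3(BJ)/def2-SVP in the gas phase. A second functional yields a barrier of 92.8 kcal/mol in electronic energy above the minimum at the reactant end of the path at ωB97M-V/def2-TZVP//B3LYP-D3(BJ)/def2-SVP in the gas phase. The reference value is a barrier of 94.3 kcal/mol in electronic energy above the minimum at the reactant end of the path at M06-2X/def2-TZVP//B3LYP-D3(BJ)/def2-SVP in the gas phase.

B: Which leaves the barrier verdict.

A: The blind forecast of 62.0 kcal/mol for the barrier in electronic energy above the minimum at the reactant end of the path at M06-2X/def2-TZVP//B3LYP-D3(BJ)/def2-SVP in the gas phase came out 32.3 kcal/mol too low.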